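Which bonds have to be made and broken in `C[C:6](C)=[O+:3][O-:7].C[NH:9]C>>C[C:6](C)([O:3][OH:7])[N:9](C)C`?

The step drawn here, read from left to right, is an addition of an N-H bond across a carbonyl oxide.

Two new bonds stand on the product side, C6-N9 and O7-H9, and one is gone, N9-H9: H9 passes from N9 to O7. C6-O3 drops to a single bond.

What are the two molecules on the left? The carbonyl oxide is a chain of three atoms, C6, O3 and O7, with two methyl groups on C6. O3 carries a formal positive charge and the terminal O7 a formal negative one. The partner is dimethylamine, a neutral molecule in which N9 bears two methyl groups and H9.

What stands on the right? One neutral molecule. C6 bears two methyl groups, O3 and N9, and N9 bears two methyl groups besides C6. O3, O7 and H9 make up a hydroperoxide group, and neither oxygen carries a formal charge.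

Each reaction energy is taken between the separate, relaxed molecules of the two sides; the comparison is of electronic energies in the gas phase; the geometries come from B3LYP-D3(BJ)/def2-SVP and stay the same at both levels.

From B3LYP/def2-SVP to B3LYP-D3(BJ)/def2-SVP this step's reaction energy goes from -34.6 kcal/mol to -42.0 kcal/mol: a shift of -7.4 kcal/mol.

Over 41 counted steps of this class, shifts run from -8.6 kcal/mol to -5.0 kcal/mol in eight cases of ten, with a median of -6.8 kcal/mol; this step, one of those counted, lies inside that span.

For a further step of this class, the estimate of the reaction energy at B3LYP-D3(BJ)/def2-SVP is the value at B3LYP/def2-SVP less 6.8 kcal/mol, give or take 1.8 kcal/mol, that span's farthest reach from its median; what the margin covers is the shift's spread among the counted steps, not the error of either level.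

This step by the rule: -34.6 kcal/mol less 6.8 kcal/mol comes to -41.4 kcal/mol; the calculation at B3LYP-D3(BJ)/def2-SVP has -42.0 kcal/mol, a gap of 0.6 kcal/mol, inside the margin; taken over unchanged, the value at B3LYP/def2-SVP would lie 7.4 kcal/mol from the one at B3LYP-D3(BJ)/def2-SVP.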